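Here is the step you asked about, with its barrier as our goal: `[RhH:1]<-1(<-[C-]#[O+])(<-[CH:4](CC[C@@]2(CCC=C)C(Nc3ccccc3[C@H]2OC)=O)=[CH2:3]1)(<-[P](C)(c1ccccc1)C)<-[C-]#[O+]>>[Rh:1](<-[C-]#[O+])(<-[C-]#[O+])([C@H:4](CC[C@]1(C(Nc2ccccc2[C@H]1OC)=O)CCC=C)[CH3:3])<-[P](C)(C)c1ccccc1`.

Walk in from the free end of the left-hand structure. A butenyl chain, untouched throughout the step, runs to a quaternary ring carbon. That carbon sits in a lactam ring fused to a benzene ring, and a methoxy group stands on the ring carbon between the quaternary centre and the benzene. From the quaternary carbon, a tether of methylene groups leads to C4, which is double-bonded to the terminal C3, and Rh1 holds that pair side-on. The same metal also holds the hydride H1. At the start Rh1 carries dimethylphenylphosphine and two carbon monoxide ligands. The drawing shows an insertion of an alkene into a rhodium-hydrogen bond that gives the branched alkyl. As drawn, C3-H1 forms, and Rh1-H1 and Rh1-C3 break. Behind the energies and geometries stands a neural network potential named OrbMol v2.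

The forecaster saw the drawing, the kind of step and a note on the starting form, and no number. It took the metal to be saturated and thought the alkene lay badly placed for H1, having first to turn until C3, C4, Rh1 and H1 shared a plane. It reasoned that this turn cost part of the barrier, though only a little, because the carbonyls had already drained the electrons the metal gave back to the alkene, leaving it moderately held. It saw that sending H1 to the terminal C3 left C4 on the metal as a secondary alkyl, the more crowded route, yet judged the lactam bulk remote enough along its tether to add little. It weighed a strong new carbon-hydrogen bond and a rhodium-carbon bond against the electron count the metal lost, with perhaps a weak contact from the new methyl group returning some of it, and settled on a mildly downhill change. It pictured an early, hydride-like saddle point, with Rh1-H1 stretched only a little and C3-H1 still long.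

Now follow the calculated path, point by point. At the start the alkene lies across the line from Rh1 to H1, so its turn is part of the climb. At the start Rh1-H1 is 1.57 Å, at the saddle point 1.63 Å. On Rh1-H1 in the transition structure the forecaster offered 1.64 Å, which is 0.01 Å too long. At the saddle point C3-H1 is 1.61 Å, at the end 1.09 Å. The forecast of 1.70 Å for C3-H1 at the saddle point came out 0.09 Å too long. At the transition state Rh1-C3 is 2.26 Å, and Rh1-C4 is 2.16 Å in the transition state. C4-C3 runs from 1.39 Å at the start to 1.42 Å in the transition structure and to 1.53 Å at the end. The angle C4-Rh1-H1 measures 79° in the transition structure, and the angle Rh1-H1-C3 measures 89° at the transition state.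

That leaves the energies, the answer to your question. OrbMol v2 approximates ωB97M-V/def2-TZVPD; a small network trained at that level on like steps corrected its electronic energies. One arrangement of the ligands was computed. Energies are gas-phase electronic energy, measured from the starting form. The step takes a climb of 12.7 kcal/mol to the saddle point. One initial conformer lies behind the barrier. The guess for the barrier, 12.0 kcal/mol, proved 0.7 kcal/mol too low. The second minimum sits 6.7 kcal/mol below the first, leaving a return barrier of 19.4 kcal/mol. On end minus start the forecaster named -4.0 kcal/mol, which is 2.7 kcal/mol too high. Zero-point energy is not part of the electronic energies, while a hydrogen moves in this step. This is a single step of the cycle, from a complex treated as already formed.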